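`C1C[C:1]1=[O:3].O=[CH:9][NH2:7]>>C1C[CH:1]1[OH:3].O=[C:9]=[NH:7]` Which bond has come furthest at the transition state: the one from the formyl carbon of the amide to its hydrogen, or the one from the amide nitrogen to its hydrogen? As drawn, a cyclopropane ring bearing a ketone meets a primary amide of formic acid. C1-H9 forms, O3-H7 forms, C9-H9 breaks and N7-H7 breaks. In terms of the two reacting molecules, partner A is `[NH2:7][CH:9]=O`, which bears H9, N7, H7 and C9, and partner B is `[O:3]=[C:1]1CC1`, which bears C1 and O3. In the calculation, at either end of the path the molecules lie side by side in one complex.

Bond by bond, the Wiberg order (IAO basis, at B3LYP-D3(BJ)/def2-SVP) at the reactant end of the path, then at the transition state, then at the product end: C1-H9 0.00, 0.53, 0.93; O3-H7 0.05, 0.34, 0.81; C9-H9 0.89, 0.37, 0.00; N7-H7 0.86, 0.54, 0.06; C9-N7 1.26, 1.53, 1.93; C1-O3 1.89, 1.30, 1.00. Among these bonds, of the bonds that form or break, C9-H9, which breaks, has come furthest at the transition state, 58% of its change in bond order, and O3-H7, which forms, least, 38%. C9-H9 is the bond from the formyl carbon to its hydrogen, and O3-H7 joins the ketone oxygen to a hydrogen of the amino group. Both hydrogens leave the amide, and to reach its shape at the transition state partner A needs 45.1 kcal/mol of electronic energy and partner B 19.9 kcal/mol at B3LYP-D3(BJ)/def2-SVP in the gas phase: the larger part of the distortion is partner A's. Against this distortion stands an electronic interaction energy of -39.1 kcal/mol between the two distorted partners at the transition state at B3LYP-D3(BJ)/def2-SVP in the gas phase.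

The IAO charges on the named atoms, at B3LYP-D3(BJ)/def2-SVP, in e, again at the reactant end of the path, the transition state and the product end: H9 0.07, 0.07, 0.11; C9 0.32, 0.45, 0.53; N7 -0.49, -0.46, -0.48; H7 0.27, 0.30, 0.33; O3 -0.35, -0.51, -0.53; C1 0.40, 0.23, 0.08. C1 is the ring carbon of the ketone and O3 the oxygen doubly bonded to it; among the named atoms C1 and O3 have become more negative on the way to the transition state, by 0.17 e and 0.16 e, more than any other. C9 sits between the amide oxygen and N7, and the largest shift toward positive charge among the named atoms on the way to the transition state is C9's: 0.13 e. Added up over the changing bonds that end at one atom, the Wiberg orders at the reactant end of the path, at the transition state and at the product end come to: C1 (C1-H9 and C1-O3): 1.89, 1.83, 1.93, at the transition state neither lowest nor highest by as much as 0.10; O3 (O3-H7 and C1-O3): 1.94, 1.64, 1.81, lowest at the transition state; C9 (C9-H9 and C9-N7): 2.15, 1.90, 1.93, at the transition state neither lowest nor highest by as much as 0.10. For the transfer of both hydrogens in the same step the computed result is a barrier of 34.9 kcal/mol in electronic energy above the separated molecules at ωB97M-V/def2-TZVP//B3LYP-D3(BJ)/def2-SVP in the gas phase.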